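Which ring of atoms carries the bond changes? The drawn reaction has to answer that: `C[C@:4](c1cccc(Cl)c1)([CH2:2][CH:8]=[CH2:6])[CH:9]=[CH2:7]>>C/[C:4](c1cccc(Cl)c1)=[CH:9]\[CH2:7][CH2:6][CH:8]=[CH2:2]`.

Read the labels with care. C4 bears a methyl group, a chlorophenyl ring, an allyl group built from C2, C8 and C6, and a vinyl group built from C9 and C7. In the product C6 and C7 are joined, and C2 has parted from C4. So C6-C7 forms and C2-C4 breaks. The drawing asks for more: C4-C9 rises to a double bond and C8-C2 rises to a double bond, while C6-C8 drops to a single bond and C9-C7 drops to a single bond. At the saddle point the reacting atoms C4, C9, C7, C6, C8 and C2 form a ring of six atoms, and its shape is a boat. As drawn, from left to right, this step is a Cope rearrangement.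

The saddle point and the minima on both sides were optimised at B3LYP-D3(BJ)/def2-SVP, and every other level here is a single point on those geometries. Two things remain open. How high is the barrier at each level? And how far apart do those values lie?

The setting, unless another is named: electronic energy, B3LYP-D3(BJ)/def2-SVP, the gas phase, with a barrier measured from the reactant at its lowest located minimum. The geometry's own level has to be heard before any other, and it yields a 35.2 kcal/mol barrier above the reactant at its lowest located minimum, in electronic energy at B3LYP-D3(BJ)/def2-SVP in the gas phase. A single point with another basis set brings a 35.2 kcal/mol barrier above the reactant at its lowest located minimum, in electronic energy at B3LYP-D3(BJ)/6-31G(d)//B3LYP-D3(BJ)/def2-SVP in the gas phase. Now the other functional has to be tested, starting from a 45.2 kcal/mol barrier above the reactant at its lowest located minimum, in electronic energy at ωB97X-D/def2-SVP//B3LYP-D3(BJ)/def2-SVP in the gas phase. Its companion single point comes to a 44.7 kcal/mol barrier above the reactant at its lowest located minimum, in electronic energy at ωB97X-D/6-311+G(d,p)//B3LYP-D3(BJ)/def2-SVP in the gas phase.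

What of the energy of the whole step, product against reactant? The geometry's own level yields a -5.7 kcal/mol reaction energy between the reactant and the product, each at its lowest located minimum, in electronic energy at B3LYP-D3(BJ)/def2-SVP in the gas phase. The next single point brings a -6.0 kcal/mol reaction energy between the reactant and the product, each at its lowest located minimum, in electronic energy at B3LYP-D3(BJ)/6-31G(d)//B3LYP-D3(BJ)/def2-SVP in the gas phase. The third entry is a -4.9 kcal/mol reaction energy between the reactant and the product, each at its lowest located minimum, in electronic energy at ωB97X-D/def2-SVP//B3LYP-D3(BJ)/def2-SVP in the gas phase. The fourth is a -4.0 kcal/mol reaction energy between the reactant and the product, each at its lowest located minimum, in electronic energy at ωB97X-D/6-311+G(d,p)//B3LYP-D3(BJ)/def2-SVP in the gas phase.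

A sceptic still wants each barrier set directly against the geometry's own level, one single point at a time. For the basis set change, from B3LYP-D3(BJ)/def2-SVP to B3LYP-D3(BJ)/6-31G(d)//B3LYP-D3(BJ)/def2-SVP the barrier, counted from the reactant at its lowest located minimum, moves by 0.0 kcal/mol: the two values count as about the same; both barriers are in electronic energy in the gas phase. For the next single point, with B3LYP-D3(BJ)/def2-SVP as the reference, ωB97X-D/def2-SVP//B3LYP-D3(BJ)/def2-SVP gives a barrier, counted from the reactant at its lowest located minimum, that is 10.0 kcal/mol higher, in electronic energy in the gas phase. For the remaining one, with B3LYP-D3(BJ)/def2-SVP as the reference, ωB97X-D/6-311+G(d,p)//B3LYP-D3(BJ)/def2-SVP gives a barrier, counted from the reactant at its lowest located minimum, that is 9.5 kcal/mol higher, in electronic energy in the gas phase.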